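`N#C[C:6]#[N+:4][O-:1].CC(C)(C)[C:2](C1CC1)=[S:7]`

One position varies in this series: the group on C2, the carbon of the carbon-sulfur double bond in the thioketone partner. Four groups are tried there, namely cyclopropyl, oxazol-2-yl, ethyl and methoxymethyl. A tert-butyl group stays on C2 throughout, and the other partner, the nitrile oxide `N#CC#[N+][O-]`, is the same in all four members. The cyclopropyl case, drawn with its reacting atoms numbered, stands for the others, whose atoms carry the same labels: `N#C[C:6]#[N+:4][O-:1].CC(C)(C)[C:2](C1CC1)=[S:7]>>CC(C)(C)[C@:2]1(C2CC2)[O:1][N:4]=[C:6](C#N)[S:7]1`.

Read along its chain, the nitrile oxide runs from the cyano group through C6 and N4 to O1, with a formal positive charge on N4 and a formal negative charge on O1. Its two reacting ends are C6 and O1, and they add across the carbon-sulfur double bond of the partner. Two bonds form, C6-S7 and O1-C2, and S7-C2 drops to a single bond. C6-N4 is drawn triple in the nitrile oxide and double in the product, and the product as drawn carries no formal charges. Atom by atom, C2 starts with three neighbours and ends with four: O1, S7, the tert-butyl group and the varied group. S7 starts bonded to C2 alone and ends bonded to C2 and C6. O1 starts bonded to N4 alone and ends bonded to N4 and C2. The reacting atoms form a ring of five atoms at the transition state of every member, and the same five atoms make up the ring of the product.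

What differs between the members sits on C2 itself. The varied group is bonded directly to that atom, the one that takes up O1, whereas C6, the atom that takes up S7, lies in the partner that does not change. In all four products the varied group is drawn as it is in the reactant.

As drawn, the four thioketones fall into two pairs. In `CC(C)(C)[C:2](=[S:7])C1CC1` and `CC(C)(C)[C:2](=[S:7])c1ncco1` a ring is attached directly to C2. The cyclopropyl ring holds three carbon atoms. The oxazol-2-yl ring holds five atoms, among them one oxygen and one nitrogen, and it is attached through the carbon between those two. In `CC[C:2](=[S:7])C(C)(C)C` and `COC[C:2](=[S:7])C(C)(C)C` an open chain reaches C2 through a methylene carbon, which carries a methyl group in the ethyl member and a methoxy oxygen in the methoxymethyl member.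

The drawings stop at this point: they give the atoms and the bonds, and the height of a barrier has to come from the calculation. How high is the barrier in each member, and do the two drawn pairs stay apart in the energies? Which other quantities change from member to member along with it?

All energies in this discussion come from the calculation, and energies are given in electronic energy at ωB97M-V/def2-TZVP//B3LYP-D3(BJ)/def2-SVP in the gas phase and a barrier is counted from the separated molecules, unless something else is named. The calculation places the four members, in rising order of the barrier in electronic energy above the separated molecules at ωB97M-V/def2-TZVP//B3LYP-D3(BJ)/def2-SVP in the gas phase: the methoxymethyl member, 4.3 kcal/mol, and the ethyl member, 5.0 kcal/mol, about the same; the oxazol-2-yl member, 6.1 kcal/mol, and the cyclopropyl member, 6.4 kcal/mol, about the same. The series spans a range of 2.1 kcal/mol between the lowest and the highest value of the barrier in electronic energy above the separated molecules at ωB97M-V/def2-TZVP//B3LYP-D3(BJ)/def2-SVP in the gas phase in the series.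

The next matter is the two new bonds. By bond order is meant the Wiberg bond order in the IAO basis, at B3LYP-D3(BJ)/def2-SVP. How far have they come when the saddle point is reached? Across the series, the transition state is early in all four members. How evenly do the two bonds change, member by member? The four stand, in rising order of the synchronicity at the transition state: the oxazol-2-yl member, 0.59; the cyclopropyl member, 0.76; the ethyl member, 0.84, and the methoxymethyl member, 0.87, about the same.

Two members, one from each drawn pair, give the bonds behind these values. C6-S7 has covered 31% of the way to its product bond order at the transition state of the oxazol-2-yl member, and O1-C2 has covered 13% of the way to its product bond order. At the transition state of the oxazol-2-yl member, O1-C2 is less advanced than C6-S7. On average the two forming bonds stand at 22% of their change in bond order at the transition state of the oxazol-2-yl member. Turning to the open-chain pair, C6-S7 has covered 25% of the way to its product bond order at the transition state of the methoxymethyl member, and O1-C2 has covered 19% of the way to its product bond order. On average the two forming bonds stand at 22% of their change in bond order.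

The last quantity belongs to the whole reaction and is read from its two sides. Every member ends in the same five-membered ring, and the products differ from one another in the group on C2 alone. The four members stand, in rising order of the reaction energy in electronic energy between the separate, relaxed molecules of the two sides at ωB97M-V/def2-TZVP//B3LYP-D3(BJ)/def2-SVP in the gas phase: the methoxymethyl member, -49.8 kcal/mol, and the ethyl member, -49.6 kcal/mol, about the same; the cyclopropyl member, -46.4 kcal/mol, and the oxazol-2-yl member, -46.1 kcal/mol, about the same. Does the reaction energy go along with the barrier here? Among the four members, in every pair that differs in both, the lower barrier in electronic energy above the separated molecules at ωB97M-V/def2-TZVP//B3LYP-D3(BJ)/def2-SVP in the gas phase goes with the lower reaction energy between the separate, relaxed molecules of the two sides.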